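Student: How far does the barrier of this step differ from one level of theory to another?

Tutor: Let us begin with the reactant, `C[N+:9](C)(C)[N-:2][C:5](=[O:4])[c:6]1cccc(Br)c1`, and look at what sits on the reacting atoms. N9 carries three methyl groups and a formal positive charge. Bonded to it is N2, with a formal negative charge, and N2 is bonded in turn to the carbonyl carbon C5. C5 holds the oxygen O4 and also the ring carbon C6, and that benzene ring has a bromine meta to C6. Now the whole step as drawn: `C[N+:9](C)(C)[N-:2][C:5](=[O:4])[c:6]1cccc(Br)c1>>C[N:9](C)C.Brc1ccc[c:6]([N:2]=[C:5]=[O:4])c1`. Reading across the arrow, C6-N2 forms, C6-C5 breaks and N2-N9 breaks. C5-N2 rises to a double bond. The ring now stands on N2, and N9 has gone off with its methyl groups as a neutral amine. As drawn, from left to right, this step is a Curtius-type rearrangement of an N-acyl aminimide, the carbon group passing from the acyl carbon to nitrogen as the tertiary amine leaves.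

The saddle point and the minima on both sides were optimised at B3LYP-D3(BJ)/def2-SVP. The two other levels we will meet are single points on those structures. That leaves three questions for you. How high is the barrier at the level of the optimisation? What do the two other levels give for it, and for the reaction energy? In which direction does each barrier differ from the first, and by how much?

Unless something else is named, barriers are counted from the reactant at its lowest located minimum and given in electronic energy, in the gas phase, at B3LYP-D3(BJ)/def2-SVP. On its way to the products, the reactant has to cross a barrier that comes to 36.2 kcal/mol in electronic energy above the reactant at its lowest located minimum at B3LYP-D3(BJ)/def2-SVP in the gas phase. The step as a whole has a reaction energy that comes to -17.2 kcal/mol in electronic energy between the separate, relaxed molecules of the two sides at B3LYP-D3(BJ)/def2-SVP in the gas phase.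

Take M06-2X/def2-TZVP next. Here the reactant faces a barrier that comes to 40.6 kcal/mol in electronic energy above the reactant at its lowest located minimum at M06-2X/def2-TZVP//B3LYP-D3(BJ)/def2-SVP in the gas phase. The step as a whole comes out with a reaction energy that comes to -15.2 kcal/mol in electronic energy between the separate, relaxed molecules of the two sides at M06-2X/def2-TZVP//B3LYP-D3(BJ)/def2-SVP in the gas phase. With B3LYP-D3(BJ)/def2-SVP as the reference, M06-2X/def2-TZVP//B3LYP-D3(BJ)/def2-SVP gives a barrier, counted from the reactant at its lowest located minimum, that is 4.4 kcal/mol higher, in electronic energy in the gas phase.

One level remains. Here the reactant faces a barrier that comes to 39.9 kcal/mol in electronic energy above the reactant at its lowest located minimum at ωB97M-V/def2-TZVP//B3LYP-D3(BJ)/def2-SVP in the gas phase. For the step as a whole, the calculation has a reaction energy that comes to -14.1 kcal/mol in electronic energy between the separate, relaxed molecules of the two sides at ωB97M-V/def2-TZVP//B3LYP-D3(BJ)/def2-SVP in the gas phase. With B3LYP-D3(BJ)/def2-SVP as the reference, ωB97M-V/def2-TZVP//B3LYP-D3(BJ)/def2-SVP gives a barrier, counted from the reactant at its lowest located minimum, that is 3.7 kcal/mol higher, in electronic energy in the gas phase.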